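What has to be made and broken in the step `N#Cc1cccc([C@@H]2C[C@@H:8]3[C:2](=O)[O:3][C@H:5]2[CH:4]=[CH:7]3)c1>>O=[C:2]=[O:3].N#Cc1cccc([C@@H]2C[CH:8]=[CH:7][CH:4]=[CH:5]2)c1`, and what margin belongs to a further step of its class?

The bonds to break are C8-C2 and C5-O3, and no bond forms between atoms that stand apart in the reactant. The step drawn here, read from left to right, is a retro-Diels-Alder loss of carbon dioxide from the bicyclic adduct of a 2-pyrone and an alkene.

The reactant `N#Cc1cccc([C@@H]2C[C@H:8]3[CH:7]=[CH:4][C@@H:5]2[O:3][C:2]3=O)c1` is a bicyclic lactone with C8 and C5 as its bridgeheads, each carrying one hydrogen. Three two-atom bridges join these two carbons. In the lactone bridge, the carbonyl carbon C2 is bonded to C8, and the ring oxygen O3 is bonded to C5. In the alkene bridge, C7 is bonded to C8, and C4 is bonded to C5. The third bridge is saturated: a methylene group stands on C8, and a ring carbon bearing one hydrogen and an aryl group stands on C5. Any two of the three bridges close a six-membered ring. The aryl group is a benzene ring with a cyano group meta to the point of attachment.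

On the product side stand two molecules. The first, `O=[C:2]=[O:3]`, is carbon dioxide, made up of C2, O3 and the former carbonyl oxygen; O3-C2 rises to a double bond. The second, `N#Cc1cccc([C@H]2[CH:5]=[CH:4][CH:7]=[CH:8]C2)c1`, is a cyclohexadiene that keeps the carbon ring with its methylene group and its aryl-bearing carbon. In this ring, C8-C7 rises to a double bond, C4-C5 rises to a double bond, and C7-C4 drops to a single bond.

The energies are electronic, in the gas phase; only the level of the energy changes: the geometries are those of B3LYP-D3(BJ)/def2-SVP; reaction energies are differences between the separate, relaxed molecules of the two sides. This step's reaction energy reads -3.9 kcal/mol at B3LYP-D3(BJ)/def2-SVP and -2.4 kcal/mol at ωB97M-V/def2-TZVP, a shift of +1.5 kcal/mol. Among the 384 steps counted for this class, the median shift is +1.5 kcal/mol and eight of ten fall between +0.7 kcal/mol and +2.7 kcal/mol; this step, one of those counted, lies inside that span. As to a further step of the class, the reaction energy at ωB97M-V/def2-TZVP is estimated as the one at B3LYP-D3(BJ)/def2-SVP plus 1.5 kcal/mol, give or take 1.2 kcal/mol (how far the span above reaches from its median); what the margin covers is the shift's spread among the counted steps, not the error of either level. Worked on this step, -3.9 kcal/mol plus 1.5 kcal/mol makes -2.4 kcal/mol: the value at ωB97M-V/def2-TZVP, to the tenth.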